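The reaction as drawn is `C/[N:9]=[CH:5]/[CH-:4][N+:8]#[C:7]c1cccnc1>>C[n:9]1[cH:5][cH:4][n:8][c:7]1-c1cccnc1`. As drawn, from left to right, this step is a ring closure of a C-imidoyl nitrile ylide to an imidazole. In the reactant, N9 carries a methyl group and is double-bonded to C5, a carbon with one hydrogen. C5 is bonded to C4, which has one hydrogen and a formal negative charge. C4 is bonded to N8, which has a formal positive charge and a triple bond to C7. C7 has no hydrogen; its other substituent is a pyridine ring, attached at a carbon with one ring carbon between that point and the ring nitrogen. The open chain N9, C5, C4, N8, C7 has N9 and C7 at its ends. In the product, the new bond C7-N9 forms between those ends. C5-N9 drops to a single bond, and C4-C5 rises to a double bond. C7-N8 is drawn as a triple bond in the reactant and as a double bond in the product. The product is a five-membered ring and has no formal charges. The zero of every barrier is the reactant at its lowest located minimum; the structures are the gas-phase ones throughout, and a solvent model is laid on them in single-point calculations; the barriers told here are electronic energies, all at B3LYP-D3(BJ)/def2-SVP. For this step the calculation gives a barrier of 1.2 kcal/mol in the gas phase and of 3.2 kcal/mol in a conductor-like polarizable continuum model of acetonitrile: a change of +2.0 kcal/mol. With 64 steps of this class counted, the median shift of the barrier is +0.9 kcal/mol; eight of ten lie between +0.4 kcal/mol and +1.3 kcal/mol; this step belongs to those counted and lies above that span. With a further step of the class in view, to get the barrier in the conductor-like model of acetonitrile, add 0.9 kcal/mol to the one in the gas phase, the margin being 0.5 kcal/mol, the span's greatest distance from the median; what the margin covers is the shift's spread among the counted steps, not a model's error; the margin of this class is larger than half of its median shift (0.5 kcal/mol against 0.9 kcal/mol): in eight of ten counted steps the barrier shifts the same way, by +0.4 kcal/mol at one end and +1.3 kcal/mol at the other. With this step's own numbers the rule reads 1.2 kcal/mol plus 0.9 kcal/mol, or 2.1 kcal/mol; in the conductor-like model of acetonitrile the calculation finds 3.2 kcal/mol, so that 1.1 kcal/mol lies between the two, outside the margin; with nothing added the gap would be 2.0 kcal/mol.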